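What does it cost to carry a boron-hydrogen bond across a carbon-carbon triple bond, and how far has each bond come at the top of that climb? We put the step on the board: `O=[N+]([O-])c1cccc(C[C:3]#[CH:4])c1.C1CO[BH:5]O1>>O=[N+]([O-])c1cccc(C/[CH:3]=[CH:4]/[B:5]2OCCO2)c1`. As drawn, from left to right, this step is a hydroboration of an alkyne by a free monomeric borane, boron and hydrogen adding to one side over four centres. Partner A is `[CH:4]#[C:3]Cc1cccc([N+](=O)[O-])c1`, which bears C3 and C4, and partner B is `[BH:5]1OCCO1`, which bears H5 and B5.

Let us read the drawing slowly. Partner A ends in a triple bond between C3 and C4. C4 bears a hydrogen at the end of the chain. C3 is joined to a methylene group, and that methylene links it to a benzene ring with a nitro group in the meta position. Partner B is a five-membered ring of boron, two oxygens and two carbons. Its boron, B5, bears H5. In the product, a double bond joins C3 and C4, with B5 on C4 and the former H5 on C3. So we have four atoms to watch. C4-B5 forms, C3-H5 forms and B5-H5 breaks.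

Three questions go on the board. How far has each of these bonds come at the saddle point? Which partner gives up electrons? And what does it cost to bend each partner into shape?

Let us fix our terms: charges are IAO charges and bond orders are Wiberg bond orders in the IAO basis, at B3LYP-D3(BJ)/def2-SVP. The optimised saddle point has C4-B5 at 1.74 Å and C3-H5 at 1.70 Å and B5-H5 at 1.27 Å at the transition state. For the bond that breaks, the starting point is B5-H5 measuring 1.20 Å at the reactant end of the path. Now the progress of each bond. C4-B5 stands at 55% of its change in bond order at the transition state, and C3-H5 stands at 18% of its change in bond order. B5-H5 stands at 31% of its change in bond order. Comparing the bonds, at the transition state, C3-H5 is less advanced than C4-B5, and at the transition state, C4-B5 is further along than B5-H5. Where does that place the saddle point on the path? The three forming and breaking bonds have made 34% of their change in bond order on average at the transition state, and the saddle point is early. In the calculation, along the path the bonds change in one stage.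

Next we follow the electrons across the gap between the two molecules. Partner A has given up 0.23 e of charge at the transition state, and partner B has taken up 0.23 e of charge at the transition state.

Now we turn to the cost of the climb. What follows is free energy (harmonic, 1 M) at PBE0-D3(BJ)/def2-SVP on geometries from B3LYP-D3(BJ)/def2-SVP in the gas phase, with each barrier counted from the complex of the two partners, wherever nothing else is named. For this step we get a barrier of 33.1 kcal/mol at PBE0-D3(BJ)/def2-SVP//B3LYP-D3(BJ)/def2-SVP in the gas phase, in free energy (harmonic, 1 M), above the complex of the two partners. How is the electronic cost shared out between the two partners? The 10.0 kcal/mol of electronic energy to distort partner A, the 28.4 kcal/mol of electronic energy to distort partner B and the electronic interaction energy of -8.0 kcal/mol between them add up to the barrier of 30.4 kcal/mol in electronic energy above the separated molecules at B3LYP-D3(BJ)/def2-SVP in the gas phase. And where does the step end? The path closes with a reaction energy of -46.5 kcal/mol at PBE0-D3(BJ)/def2-SVP//B3LYP-D3(BJ)/def2-SVP in the gas phase, in free energy (harmonic, 1 M), between the minima at the two ends of the path.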